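Start at the reactant end of the path, where no bond has begun to change: `C[Si](C)(C)[C:3]#[N+:2][O-:4].COC(=O)[C:6]#[C:8]C(F)(F)F>>COC(=O)[c:6]1[o:4][n:2][c:3]([Si](C)(C)C)[c:8]1C(F)(F)F`. As drawn, from left to right, this step is a 1,3-dipolar cycloaddition of a nitrile oxide to an alkyne.

Left side first, two molecules. The nitrile oxide is a chain of three labelled atoms: C3 is triple-bonded to N2, and N2 is single-bonded to O4, with a formal plus on N2 and a formal minus on O4. C3 carries a trimethylsilyl group, so its other neighbour is silicon, and three methyl groups sit on that silicon. The second molecule is the alkyne, with C6 triple-bonded to C8. Both alkyne carbons are substituted. C6 bears a methyl ester group, joined through its carbonyl carbon, and C8 bears a trifluoromethyl group. Neither carries a hydrogen. So each of the three reacting carbons, C3, C6 and C8, has a substituent on it, while N2 and O4 have none.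

Now the right side, reading the labels with care. O4 is bonded to C6 and C3 is bonded to C8, and these are the two new bonds: C3-C8 forms and O4-C6 forms. The carbon end of the nitrile oxide therefore meets the carbon with the trifluoromethyl group, and its oxygen end meets the carbon with the ester group. Nothing breaks as drawn, and nothing leaves: every atom on the left is found in the one product on the right. C3-N2 and C8-C6 are drawn triple on the left, and on the right each is a bond of the new ring. N2-O4 is drawn as a single bond on both sides. The formal charges on N2 and O4 are gone on the right.

Going round the product: O4, N2, C3, C8, C6 and back to O4, a five-membered ring. The substituents stay on their atoms: silyl on C3, trifluoromethyl on C8, ester on C6. So the silyl-bearing and trifluoromethyl-bearing carbons are ring neighbours, and the ester-bearing carbon stands between C8 and O4. At the saddle point the reacting atoms form a ring of five atoms: C3, N2, O4, C6 and C8.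

At B3LYP-D3(BJ)/def2-SVP in the gas phase: electronic energies, counted from the complex of the two partners; a bond's progress is the share made of its change in Wiberg bond order between the path's two ends. 17.2 kcal/mol is the barrier, -64.9 kcal/mol the reaction energy. At the saddle point C3-C8 measures 2.17 Å (bond order 0.32) and O4-C6 measures 2.24 Å (bond order 0.22). There the two forming bonds have come 22% of their way on the mean; in its class, 118 steps computed alike, the median is 18% and eight of ten lie between 16% and 20%: this step lies over the upper end of that span. Cut in two at their median reaction energy, -76.2 kcal/mol, these steps part so: the more downhill half has its saddle points at a median of 17%, the other half at 19%: in this class the bonds have come less far at the saddle points of the more downhill steps; this step is of the less downhill half. Over 87 classes computed alike the classes' saddle points lie at a median of 27% in the most downhill third of the classes, by their median reaction energies (-107.9 kcal/mol to -31.5 kcal/mol), of 39% in the middle third and of 51% in the third at the uphill end (-9.5 kcal/mol to +39.7 kcal/mol); this step's class, at -76.2 kcal/mol, stands in the first third; for related steps textbooks know this direction, the more downhill the earlier the saddle point, as the Hammond postulate.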